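`CC[C:3](C)=[N+:8]=[N-:2].[CH:1]#[CH:9]>>CC[C@@:3]1(C)[N:8]=[N:2][CH:9]=[CH:1]1`

`C[C:3](c1ccccc1)=[N+:8]=[N-:2].[CH:1]#[CH:9]>>C[C@:3]1(c2ccccc2)[N:8]=[N:2][CH:9]=[CH:1]1`

As drawn, from left to right, either reaction is a 1,3-dipolar cycloaddition of a diazo compound to an alkyne.

One group separates the two reactions: C3 of the diazo compound carries an ethyl group in the ethyl member and a phenyl group in the phenyl member. That group sits directly on an atom that gains a bond. Everything else in the drawings is shared. C3 also bears a methyl group in each member and is double-bonded to N8, which is double-bonded in turn to the terminal N2; the formal charges are plus on N8 and minus on N2. The partner in both reactions is ethyne, whose two carbons, C1 and C9, each carry one hydrogen and are joined by a triple bond. Two bonds form: C3-C1 and N2-C9. None of the drawn bonds breaks. C3-N8 drops to a single bond, and C1-C9, drawn triple in ethyne, is a double bond in the products. The products are five-membered rings that run C3, N8, N2, C9, C1 and back to C3, with a double bond between the two nitrogens and another between C1 and C9. Neither ring carries a formal charge. C3 is now a ring carbon with four single bonds, bearing the methyl group and the varied group, and each product is drawn as one configuration at that centre.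

Each structure is the one optimised at B3LYP-D3(BJ)/def2-SVP, whatever the level of its energy; both members' barriers are counted from the separated molecules; at 1.0 kcal/mol or less a gap counts as too close to call; all barriers here are electronic energies in the gas phase.

The ethyl member's barrier stands at 8.7 kcal/mol and the phenyl member's at 11.6 kcal/mol at B3LYP-D3(BJ)/def2-SVP; the ethyl member's is the lower by 2.9 kcal/mol.

At ωB97M-V/def2-TZVP the calculation gives 11.7 kcal/mol for the ethyl member and 14.5 kcal/mol for the phenyl member: the ethyl member has the lower barrier, by 2.8 kcal/mol.

Going from B3LYP-D3(BJ)/def2-SVP to ωB97M-V/def2-TZVP, the barrier of the ethyl member moves by +3.0 kcal/mol, that of the phenyl member by +2.9 kcal/mol; the phenyl member's barrier less the ethyl member's makes a gap of +2.9 kcal/mol before the change and of +2.8 kcal/mol after, a move of 0.1 kcal/mol.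

For the 327 pairs counted in this class, which 313 reactions make up, a single barrier moves by a median of 3.5 kcal/mol, the gap of a pair by a median of 0.4 kcal/mol, signs left aside; eight of ten gaps stay within 1.1 kcal/mol; counted over the 226 pairs whose gap is called at B3LYP-D3(BJ)/def2-SVP: the same order at ωB97M-V/def2-TZVP in 209, the other order in 4, too close to call in 13; the count takes in this pair too.

When a further pair of the class is taken up, the gap at ωB97M-V/def2-TZVP is usually found within 1.1 kcal/mol of the gap at B3LYP-D3(BJ)/def2-SVP; against a gap's 0.4 kcal/mol, a barrier's own median move is 3.5 kcal/mol: twice as much or more; the 1.1 kcal/mol comes from the spread of the gaps' moves and says nothing of the error of either level.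

Here the gap moves by 0.1 kcal/mol, which is within the allowance of 1.1 kcal/mol; the order of the two holds, with the ethyl member the lower at B3LYP-D3(BJ)/def2-SVP as at ωB97M-V/def2-TZVP.

How often such an estimate holds was counted on some computed cases of the class; for further cases it may hold less often.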